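The question: in the addition of `Fc1ccccc1[C:2]#[N+:9][S-:3]` to `c1coc([CH:1]=[CH2:4])n1`, which carbon of the alkene ends up on sulfur, and what barrier comes with each orientation?

Start with what the drawings show. In the nitrile sulfide, C2 carries the ortho-fluorophenyl ring and is triply bonded to N9, which bears the positive formal charge. N9 is joined to S3, which carries the negative formal charge and no substituent. In the alkene, C1 bears the oxazole ring, attached through the ring carbon between oxygen and nitrogen, and C4 is a bare methylene end.

Two orientations are open, and each makes one carbon-carbon and one carbon-sulfur bond. On the substituted carbon at sulfur path, C2-C4 forms and S3-C1 forms. On the substituted carbon at carbon path, C2-C1 forms and S3-C4 forms. On both, C1-C4 drops to a single bond and C2-N9 drops to a double bond. The products are `Fc1ccccc1[C:2]1=[N:9][S:3][C@@H:1](c2ncco2)[CH2:4]1` and `Fc1ccccc1[C:2]1=[N:9][S:3][CH2:4][C@H:1]1c1ncco1`, each a five-membered ring with sulfur and nitrogen side by side. Both products keep the aryl ring on C2 and the oxazole ring on C1. The oxazole ring stands next to sulfur in one product and next to the aryl-bearing carbon in the other.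

The forecaster reasoned that joining C2 to C4 would keep the aryl ring and the oxazole ring apart. It thought that the bare sulfur would tolerate the substituted carbon. The forecaster assumed that the alkene would act as the electron donor, with the larger coefficient of its occupied orbital on C4. It reasoned that the accepting orbital of the other partner would have its larger lobe on C2. The forecaster argued that matching large with large would also favour C2-C4 together with S3-C1. The forecaster expected that the two preferences would reinforce each other. The forecaster expected that the substituted carbon at sulfur path would have the lower barrier, and that the gap would be clear.

Unless something else is named, an energy here is an electronic energy at ωB97M-V/def2-TZVP on geometries from B3LYP-D3(BJ)/def2-SVP in the gas phase, and a barrier is counted from the separated molecules. On the order of the two barriers, the blind forecast that the substituted carbon at sulfur path would have the lower barrier does not hold: the barrier in electronic energy above the separated molecules at ωB97M-V/def2-TZVP//B3LYP-D3(BJ)/def2-SVP in the gas phase on the substituted carbon at sulfur path, 7.1 kcal/mol, is higher than that on the substituted carbon at carbon path, 5.9 kcal/mol. The blind forecast of 2.5 kcal/mol for the gap by which the substituted carbon at sulfur path would lie below the other, both barriers taken in electronic energy above the separated molecules at ωB97M-V/def2-TZVP//B3LYP-D3(BJ)/def2-SVP in the gas phase, came out 3.7 kcal/mol too large.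

Now the saddle points, one path at a time. By bond order is meant the Wiberg bond order in the IAO basis, at B3LYP-D3(BJ)/def2-SVP. On the way to `Fc1ccccc1[C:2]1=[N:9][S:3][C@@H:1](c2ncco2)[CH2:4]1`, the optimised structure has lengths of 2.21 Å for C2-C4 and 2.86 Å for S3-C1 at the transition state of the substituted carbon at sulfur path. In bond order, C2-C4 has covered 30% of the way to its product bond order, and S3-C1 has covered 21% of the way to its product bond order. On the way to `Fc1ccccc1[C:2]1=[N:9][S:3][CH2:4][C@H:1]1c1ncco1`, the saddle point has lengths of 2.29 Å for C2-C1 and 2.54 Å for S3-C4 at the transition state of the substituted carbon at carbon path. Here C2-C1 has covered 27% of the way to its product bond order, and S3-C4 has covered 36% of the way to its product bond order. For the position of the saddle points along the reaction, the transition state is early in both paths.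

Setting the two barriers side by side, the barrier in electronic energy above the separated molecules at ωB97M-V/def2-TZVP//B3LYP-D3(BJ)/def2-SVP in the gas phase of the substituted carbon at carbon path lies 1.2 kcal/mol below that of the substituted carbon at sulfur path. On these barriers, the substituted carbon at carbon path is favoured over the substituted carbon at sulfur path, of the paths computed. The levels tried split on this winner, and the verdict stands for the level named with the gap.

Turning from saddle points to products, the reaction energy in electronic energy between the separate, relaxed molecules of the two sides at ωB97M-V/def2-TZVP//B3LYP-D3(BJ)/def2-SVP in the gas phase on the substituted carbon at carbon path, -49.0 kcal/mol, is higher than that on the substituted carbon at sulfur path, -51.1 kcal/mol. Beside the barriers above stands a second pair: the barrier in electronic energy above the separated molecules at B3LYP-D3(BJ)/def2-SVP in the gas phase on the substituted carbon at sulfur path, 2.4 kcal/mol, and that on the substituted carbon at carbon path, 2.6 kcal/mol, are about the same.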